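`CC[CH:2]=[N+:7]=[N-:9].CN(C)[CH:5]=[CH2:3]`

Five atoms carry every change in this step: C2, N7 and N9 of `CC[CH:2]=[N+:7]=[N-:9]`, and C3 and C5 of `CN(C)[CH:5]=[CH2:3]`. At the saddle point these reacting atoms form a ring of five. What has to happen is plain from the drawn structures. C2-C3 forms and N9-C5 forms, which gives `CC[C@H:2]1[N:7]=[N:9][C@@H:5](N(C)C)[CH2:3]1`. C2-N7 drops to a single bond, and C3-C5 drops to a single bond as well. C5 bears the dimethylamino group and C2 bears the ethyl group, and in the product C5 is joined to N9 while the methylene C3 is joined to C2.

That is what the drawing tells. How high is the barrier, and what does one have to know before such a number means anything? A barrier is always a barrier at some level, from some zero. The convention is this: unless something else is named, an energy here is an electronic energy at B3LYP-D3(BJ)/def2-SVP in the gas phase, and a barrier is counted from the separated molecules. The saddle point and the minima on both sides were optimised at B3LYP-D3(BJ)/def2-SVP, and every other level below is a single point on those structures.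

At the geometry's own level the computed result is a barrier in electronic energy above the separated molecules at B3LYP-D3(BJ)/def2-SVP in the gas phase that comes to 12.9 kcal/mol. What does the ring closure return? The answer is a reaction energy in electronic energy between the separate, relaxed molecules of the two sides at B3LYP-D3(BJ)/def2-SVP in the gas phase that comes to -31.3 kcal/mol.

How does the number stand once the level is changed? Take the second basis set with the dispersion term kept. There the calculation finds a barrier in electronic energy above the separated molecules at B3LYP-D3(BJ)/6-31G(d)//B3LYP-D3(BJ)/def2-SVP in the gas phase that comes to 10.7 kcal/mol. As for the shift, set against B3LYP-D3(BJ)/def2-SVP, B3LYP-D3(BJ)/6-31G(d)//B3LYP-D3(BJ)/def2-SVP lowers the barrier, counted from the separated molecules, by 2.2 kcal/mol, both in electronic energy in the gas phase. The energy of reaction comes out as a reaction energy in electronic energy between the separate, relaxed molecules of the two sides at B3LYP-D3(BJ)/6-31G(d)//B3LYP-D3(BJ)/def2-SVP in the gas phase that comes to -36.1 kcal/mol.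

Now the same basis set with the dispersion term left out. What is the barrier then? The single points yield a barrier in electronic energy above the separated molecules at B3LYP/6-31G(d)//B3LYP-D3(BJ)/def2-SVP in the gas phase that comes to 18.4 kcal/mol. Beside it stands a reaction energy in electronic energy between the separate, relaxed molecules of the two sides at B3LYP/6-31G(d)//B3LYP-D3(BJ)/def2-SVP in the gas phase that comes to -29.3 kcal/mol. Which way, and by how much, against the geometry's own level? Set against B3LYP-D3(BJ)/def2-SVP, B3LYP/6-31G(d)//B3LYP-D3(BJ)/def2-SVP raises the barrier, counted from the separated molecules, by 5.5 kcal/mol, both in electronic energy in the gas phase.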